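Which bonds change between the labelled atoms in `N#CC[CH2:8][N+:1]#[C-:7]>>N#CC[CH2:8][C:7]#[N:1]`, and how high is the barrier of this step? The step drawn here, read from left to right, is a rearrangement of an isocyanide to a nitrile.

On the left, C8 is a methylene carbon. It carries two hydrogens and is bonded to N1 on one side and to a second methylene carbon on the other. That second methylene carbon has no label and bears a cyano group, which places the cyano group one carbon away from C8. N1 carries a formal positive charge and has two neighbours, C8 and C7, with a triple bond to C7. C7 is the end atom of the isocyano group: it carries a formal negative charge, bears no hydrogen and has N1 as its sole neighbour. The reactant is thus a chain of two methylene groups with an isocyano group at one end and a cyano group at the other, and it holds no ring.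

Two bonds change, and C8 is an atom of both. C8-N1 breaks. C8-C7 forms. A triple bond joins N1 and C7 on both sides of the arrow. Both sides hold the same atoms: four carbons, two nitrogens and four hydrogens. The hydrogens on C8, the unlabelled methylene carbon and the cyano group on it keep their bonds as drawn.

In the product, C7 bears C8 and stays triply bonded to N1, and N1 is now the end atom, with C7 as its sole neighbour. The formal charges of the reactant are absent here. The two methylene groups of the product stand between two cyano groups.

Counted from the reactant at its lowest located minimum; in this class one molecule passes through the saddle point; all at B3LYP-D3(BJ)/def2-SVP, geometries and harmonic frequencies too, as an ideal gas at 298.15 K and 1 atm. The Gibbs free energy of activation is the electronic barrier plus the changes in zero-point energy and thermal enthalpy, plus the entropy term, which is minus the temperature times the change in entropy. 44.0 kcal/mol in electronic energy, 42.2 kcal/mol in free energy: a correction of -1.8 kcal/mol. Over 192 counted reactions of the class: a median of -1.5 kcal/mol, -1.9 kcal/mol to -1.3 kcal/mol for four in five; here it lies inside that range. Taking 1.5 kcal/mol off the electronic barrier of each of these reactions gave the one in free energy to within 0.4 kcal/mol in at least four cases in five: the margin to keep. 44.0 kcal/mol less 1.5 kcal/mol leaves 42.5 kcal/mol; computed: 42.2 kcal/mol; the gap, 0.3 kcal/mol, lies inside the margin.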